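When people quote "the barrier" for this step, which number do they actually mean?

Let us start from the reaction as drawn: `Clc1ccccc1C[C:8]#[CH:9].C[S:5][OH:7]>>C[S@:5](/[CH:9]=[CH:8]/Cc1ccccc1Cl)=[O:7]`. On the left stands a terminal alkyne: C9 carries one hydrogen, and C8 carries a methylene group that joins it to a benzene ring with a chlorine on the neighbouring ring carbon. The second partner has a methyl group on S5, and S5 is bonded to O7, which carries H7. The right-hand side shows which bonds must change: C8-H7 forms, C9-S5 forms and O7-H7 breaks. C8-C9 is drawn triple on the left and double on the right, and S5-O7 goes from single to double. The step drawn here, read from left to right, is a syn addition of a sulfenic acid to an alkyne over five centres, giving the vinyl sulfoxide.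

Three things are open. How high is the saddle point of this step? Does that height stay put when we change the kind of energy we count? And from which starting point do we count it?

We need one convention to speak from: unless something else is named, barriers are counted from the separated molecules and given in electronic energy, in the gas phase, at ωB97M-V/def2-TZVP//B3LYP-D3(BJ)/def2-SVP. The calculation gives a barrier of 15.9 kcal/mol at ωB97M-V/def2-TZVP//B3LYP-D3(BJ)/def2-SVP in the gas phase, in electronic energy, above the separated molecules. That is our reference number, and everything that comes now belongs to the same saddle point.

Let us walk along the kinds of energy, starting from that bare electronic energy. Next comes a barrier of 14.8 kcal/mol at ωB97M-V/def2-TZVP//B3LYP-D3(BJ)/def2-SVP in the gas phase, in electronic energy with zero-point energy, above the separated molecules. Then comes a barrier of 14.1 kcal/mol at ωB97M-V/def2-TZVP//B3LYP-D3(BJ)/def2-SVP in the gas phase, in enthalpy, above the separated molecules. The free energy is the next rung, with a barrier of 27.1 kcal/mol at ωB97M-V/def2-TZVP//B3LYP-D3(BJ)/def2-SVP in the gas phase, in free energy (harmonic, 1 atm), above the separated molecules. A separate treatment of the low modes gives a barrier of 28.2 kcal/mol at ωB97M-V/def2-TZVP//B3LYP-D3(BJ)/def2-SVP in the gas phase, in free energy (low modes after Grimme, 1 atm), above the separated molecules.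

A free energy also depends on its standard state. The standard state of a free energy for dissolved molecules is the reference concentration at which every species is taken to be present. Changing the standard state gives a barrier of 25.2 kcal/mol at ωB97M-V/def2-TZVP//B3LYP-D3(BJ)/def2-SVP in the gas phase, in free energy (harmonic, 1 M), above the separated molecules. With the low-mode treatment and that same standard state, the figure is a barrier of 26.3 kcal/mol at ωB97M-V/def2-TZVP//B3LYP-D3(BJ)/def2-SVP in the gas phase, in free energy (low modes after Grimme, 1 M), above the separated molecules.

All of these numbers share one zero, the separated molecules. Yet two partners that meet can form a complex, and this complex is a minimum at the reactant end of the path. Counting from there puts a different zero under the same saddle point. With that zero, the step has a barrier of 23.0 kcal/mol at ωB97M-V/def2-TZVP//B3LYP-D3(BJ)/def2-SVP in the gas phase, in electronic energy, above the complex of the two partners. The free energy on that zero comes to a barrier of 22.3 kcal/mol at ωB97M-V/def2-TZVP//B3LYP-D3(BJ)/def2-SVP in the gas phase, in free energy (harmonic, 1 atm), above the complex of the two partners.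

One question remains: where does the step lead? The path shows a -15.7 kcal/mol reaction energy at B3LYP-D3(BJ)/def2-SVP in the gas phase, in electronic energy, between the minima at the two ends of the path. The step ends with a -23.9 kcal/mol reaction energy at ωB97M-V/def2-TZVP//B3LYP-D3(BJ)/def2-SVP in the gas phase, in electronic energy, between the minima at the two ends of the path.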